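How high is the barrier for `COC(=O)[N:6]=[N+:5]=[N-:2].C[C:1]#[C:8]c1cccnc1>>COC(=O)[n:6]1[n:5][n:2][c:1](C)[c:8]1-c1cccnc1`, and what does its transition state look like?

Seeing only these structures, the forecaster pictured a straight chain of three nitrogens and a straight triple bond bending toward each other, and it reasoned that this bending would cost energy before any new bond could pay it back. That is a good place for us to start too, with nothing but the drawing in front of us.

Let us read the drawing slowly. N6 carries the ester group, N5 stands in the middle of the chain, and N2 is the terminal nitrogen. The triple bond joins C1 to C8. C1 carries the methyl group and C8 carries the pyridine ring. Two bonds form, N6-C8 and N2-C1. The ring they close has five members: N6, N5, N2, C1 and C8. The ester group, the methyl group and the pyridine ring all stay outside that ring as substituents.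

The step drawn here, read from left to right, is a 1,3-dipolar cycloaddition of an azide to an alkyne. Partner A is `COC(=O)[N:6]=[N+:5]=[N-:2]`, which bears N2, N5 and N6, and partner B is `C[C:1]#[C:8]c1cccnc1`, which bears C1 and C8.

Now the forecast itself. The forecaster reasoned that the ester on N6 would pull electron density out of the azide. It thought that this pull would trim the barrier somewhat. It reasoned that the barrier should be the price of the bending and of the lost bonding in the triple bond. The forecaster concluded with one figure for the barrier above the complex of the two partners.

The forecaster reasoned that N2-C1 would be the shorter contact at the transition state, since a small terminal nitrogen would meet the carbon bearing the methyl group. It expected N6-C8 to be the longer one, since that contact should bring the nitrogen bearing the ester close to the carbon bearing the pyridine ring. The transition state should be central, with both partners bent. The forecaster pictured both forming bonds as clearly engaged but still well beyond their product lengths.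

Hold on to four items now: the barrier, the two lengths and the look of the transition state. We will open the calculation and go through them one at a time.

A word on the energies first: unless the sentence names something else, read every energy as electronic energy at ωB97M-V/def2-TZVP on geometries from B3LYP-D3(BJ)/def2-SVP in the gas phase and every barrier as measured from the complex of the two partners. The calculation gives a barrier of 28.7 kcal/mol at ωB97M-V/def2-TZVP//B3LYP-D3(BJ)/def2-SVP in the gas phase, in electronic energy, above the complex of the two partners. The blind forecast of 23.0 kcal/mol for the barrier in electronic energy above the complex of the two partners at ωB97M-V/def2-TZVP//B3LYP-D3(BJ)/def2-SVP in the gas phase came out 5.7 kcal/mol too low. For the step as a whole, the same path carries a reaction energy of -54.2 kcal/mol at ωB97M-V/def2-TZVP//B3LYP-D3(BJ)/def2-SVP in the gas phase, in electronic energy, between the minima at the two ends of the path.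

Let us turn to the geometry. Take the product as the yardstick and begin at the carbon bearing the methyl group, with N2-C1 measuring 1.37 Å at the product end of the path. The optimised structure has N2-C1 measuring 2.07 Å at the transition state. The forecast of 2.15 Å for N2-C1 came out 0.08 Å too long, which counts as a hit.

The carbon bearing the pyridine ring comes next, with N6-C8 measuring 1.39 Å at the product end of the path. The same contact shows N6-C8 measuring 2.29 Å at the transition state. The forecast of 2.30 Å for N6-C8 came out 0.01 Å too long, which counts as a hit.

Lengths are one view of the saddle point, and the bonding is another. Before we look at the bonding, note that bond orders are Wiberg bond orders in the IAO basis and charges are IAO charges, at B3LYP-D3(BJ)/def2-SVP. The two forming contacts show an N2-C1 bond order of 0.35 at the transition state and an N6-C8 bond order of 0.21. The nitrogen chain and the triple bond carry an N5-N2 bond order of 2.13 and a C8-C1 bond order of 2.40.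

Put as progress, N2-C1 has made 27% of its change in bond order, and N6-C8 has made 18% of its change in bond order. On average the two forming bonds stand at 23% of their change in bond order. That brings us to the look of the saddle point: the blind forecast that the transition state would be central does not hold: the transition state is early.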